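What does someone think on first seeing `C/[CH:6]=[C:1](\N)[C@@H:8](O)[CH:7]=O` beside `C[C@@H:6]([CH:7]=O)/[C:1](N)=[CH:8]\O`? The forecaster thought of a formyl group that wanders across a three-carbon frame. The drawn structures say this much: C7, the aldehyde carbon, leaves the carbinol carbon C8 and ends up on C6, with C1 and its amino group in between. With labels the step reads `C/[CH:6]=[C:1](\N)[C@@H:8](O)[CH:7]=O>>C[C@@H:6]([CH:7]=O)/[C:1](N)=[CH:8]\O`. C7-C6 forms. C8-C7 breaks. The hydroxyl group stays on C8 throughout.

How high should the climb be? The forecaster reasoned that the amino group on C1 would make C6 the pushing end of the frame, and that the aldehyde carbon would take up that push. It reasoned that the carbonyl group should let C7 accept density while it lets go of the old bond. The forecaster pictured C7 bridging C6 and C8 in a compact arrangement with charge separation, so it expected a high barrier.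

Where on the path should the saddle point lie? The forecaster judged the two ends to be close in energy, a near-even trade of functional groups. It expected a symmetric bridge and a transition state midway. The forming bond should, in the forecaster's view, be a little longer than the breaking one.

What has to be known before any of this can be weighed? To begin with, whether the stationary point is a saddle point of this motion at all. The optimised structure has a single imaginary frequency of 641i cm-1, and the reacting atoms form a ring of four atoms there. Which bonds carry that mode? C7-C6 makes up 50% of the stretching of the two forming and breaking bonds in the imaginary mode.

Next, the geometry of the bridge. How close has C7 come to its new partner? The calculation finds C7-C6 measuring 1.78 Å at the transition state, against C7-C6 measuring 1.51 Å at the product end of the path. On this distance, the blind forecast of 2.20 Å for C7-C6 at the transition state came out 0.42 Å too long.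

And how much has the old bond given way? It starts with C8-C7 measuring 1.52 Å at the reactant end of the path, and the saddle point shows C8-C7 measuring 1.77 Å at the transition state. The forecast of 2.05 Å for C8-C7 came out 0.28 Å too long.

Lengths alone do not tell how much bonding remains, and for that a definition is needed: the bond orders are of Wiberg's kind, in the IAO basis and the charges are IAO charges, at B3LYP-D3(BJ)/def2-SVP. By that measure the bridge has a bond order of 0.65 for C7-C6 at the transition state and a bond order of 0.66 for C8-C7. What of the frame beneath it? There the computed values are a bond order of 1.06 for C8-C1 and a bond order of 1.14 for C1-C6. Does the migrating carbon change its charge on the way? The analysis has C7 with a charge of 0.25 e at the reactant end of the path and C7 with a charge of 0.18 e at the transition state.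

How far along is each bond? C7-C6 has made 66% of its change in bond order, whereas C8-C7 has made 32% of its change in bond order. On average the two forming and breaking bonds stand at 49% of their change in bond order. As to the place of the saddle point on the path, the blind forecast that the transition state would be central holds: this is a central transition state.

Only the energies remain, and they need a convention: what follows is electronic energy at ωB97M-V/def2-TZVP on geometries from B3LYP-D3(BJ)/def2-SVP in the gas phase wherever nothing else is named, with each barrier counted from the minimum at the reactant end of the path. How do the two ends compare? The step has a reaction energy in electronic energy between the minima at the two ends of the path at ωB97M-V/def2-TZVP//B3LYP-D3(BJ)/def2-SVP in the gas phase that comes to 3.4 kcal/mol. At this level the step is somewhat more uphill than the near-even trade the forecaster expected. What does the bridge cost? The saddle point stands for a 43.4 kcal/mol barrier in electronic energy above the minimum at the reactant end of the path at ωB97M-V/def2-TZVP//B3LYP-D3(BJ)/def2-SVP in the gas phase. For that height, the blind forecast of 35.0 kcal/mol for the barrier in electronic energy above the minimum at the reactant end of the path at ωB97M-V/def2-TZVP//B3LYP-D3(BJ)/def2-SVP in the gas phase came out 8.4 kcal/mol too low.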